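On seeing `[CH2:7]=[CH:6][CH2:8][S:1][C:9](=[CH2:3])CCC` beside `[CH2:8]=[CH:6][CH2:7][CH2:3][C:9](=[S:1])CCC`, the forecaster thought of a sigmatropic shift in an allyl vinyl sulfide. The drawn structures carry the outline. C3-C7 forms between the two terminal methylene carbons, S1-C8 breaks, C9-S1 rises to a double bond, C3-C9 drops to a single bond, and the allyl double bond moves over from C6-C7 to C8-C6. The labelled reaction is `CCC[C:9]([S:1][CH2:8][CH:6]=[CH2:7])=[CH2:3]>>CCC[C:9](=[S:1])[CH2:3][CH2:7][CH:6]=[CH2:8]`. The reacting atoms form a ring of six atoms at the transition state, and the path treated here is the boat.

The forecaster reasoned that the propyl group on C9 would alter the outcome only slightly. It reasoned that sulfur has long and rather weak bonds to carbon, so that the breaking bond would start out long. Both partial bonds were therefore expected to be stretched beyond normal lengths at the saddle point, and the breaking bond was expected to be the longer of the two. The forecaster argued that eclipsing along the forming bond and a flagpole contact between the two central carbons, C6 and C9, should place the boat above the corresponding chair in energy, and it reasoned toward its barrier from an estimate for the chair plus that penalty. The forecaster judged that trading a carbon-carbon double bond for a carbon-sulfur double bond should release only a small amount of energy, so that the transition state should lie roughly midway. It thought that a boat would have a somewhat more open forming bond than a chair, and it guessed the forming distance on that ground.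

The geometry comes first. In the product the new bond appears as C3-C7 measuring 1.54 Å at the product end of the path, and the optimised saddle point has C3-C7 measuring 2.21 Å at the transition state. The forecast of 2.35 Å for C3-C7 is 0.14 Å longer than the calculated value and counts as a hit. The sulfur-carbon bond begins as S1-C8 measuring 1.83 Å at the reactant end of the path, and the same saddle point shows S1-C8 measuring 2.44 Å at the transition state. For this distance, the forecast of 2.45 Å for S1-C8 is 0.01 Å longer than the calculated value and counts as a hit.

How far have the bonds come at that point? A convention is needed here: by bond order is meant the Wiberg bond order in the IAO basis, by charge the IAO charge, at B3LYP-D3(BJ)/def2-SVP. The computed structure shows C3-C7 with a bond order of 0.39 at the transition state and S1-C8 with a bond order of 0.40. Expressed as progress, C3-C7 has made 39% of its change in bond order, while S1-C8 has made 59% of its change in bond order. In the calculation, the two forming and breaking bonds have made 49% of their change in bond order on average. As to the position of the saddle point, the blind forecast that the transition state would be central holds: the saddle point is central.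

The energies remain, and their convention is this: what follows is electronic energy at ωB97M-V/def2-TZVP on geometries from B3LYP-D3(BJ)/def2-SVP in the gas phase wherever nothing else is named, with each barrier counted from the reactant at its lowest located minimum. The two sides of the reaction are separated by a reaction energy in electronic energy between the separate, relaxed molecules of the two sides at ωB97M-V/def2-TZVP//B3LYP-D3(BJ)/def2-SVP in the gas phase that comes to -4.0 kcal/mol. The choice of functional matters for the climb: on the geometries optimised at B3LYP-D3(BJ)/def2-SVP, the saddle point's and those of the minima on both sides, the barrier in electronic energy above the reactant at its lowest located minimum in the gas phase comes to 23.3 kcal/mol at B3LYP-D3(BJ)/def2-SVP, 22.3 kcal/mol at B3LYP-D3(BJ)/6-31G(d), 28.6 kcal/mol at M06-2X/6-311+G(d,p), 27.0 kcal/mol at PBE0-D3(BJ)/def2-TZVP and 31.4 kcal/mol at ωB97M-V/def2-TZVP. The blind forecast of 31.0 kcal/mol for the barrier in electronic energy above the reactant at its lowest located minimum at ωB97M-V/def2-TZVP//B3LYP-D3(BJ)/def2-SVP in the gas phase lies 0.4 kcal/mol under the calculated value and counts as a hit.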